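The reaction `COC(OC)[C:9]1([C:3](=O)[N:7]=[N+:1]=[N-:5])CC1>>COC(OC)[C:9]1([N:7]=[C:3]=O)CC1.[N:1]#[N:5]` asks for one new bond, C9-N7, and for the loss of two, C9-C3 and N7-N1. C3-N7 rises to a double bond, and N1 and N5 leave as `N#N`. As drawn, from left to right, this step is a Curtius rearrangement.

The reactant `COC(OC)[C:9]1([C:3](=O)[N:7]=[N+:1]=[N-:5])CC1` carries a three-membered ring. C9 is a ring atom and also bears the carbon with two methoxy groups. C3 carries the carbonyl oxygen and stays bonded to it on both sides of the arrow. N7, N1 and N5 form a chain, with the formal positive charge on N1 and the formal negative charge on N5. In the product `COC(OC)[C:9]1([N:7]=[C:3]=O)CC1`, C9 is bonded to N7, and the ring is intact.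

How high is the saddle point between these two structures? What does the word barrier mean for it, once the bare electronic energy gives way to quantities with vibrations and temperature in them? How far does each kind of energy move the number?

For the discussion that follows, barriers are counted from the reactant at its lowest located minimum; unless something else is named they are given in electronic energy, in the gas phase, at ωB97M-V/def2-TZVP//B3LYP-D3(BJ)/def2-SVP. On that footing the calculation gives the step a 30.1 kcal/mol barrier in electronic energy above the reactant at its lowest located minimum at ωB97M-V/def2-TZVP//B3LYP-D3(BJ)/def2-SVP in the gas phase. This figure counts stationary points on the potential energy surface and holds no vibrational term.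

Zero-point energy is the vibrational energy that a molecule retains even at absolute zero. With it included, the step has a 27.1 kcal/mol barrier in electronic energy with zero-point energy above the reactant at its lowest located minimum at ωB97M-V/def2-TZVP//B3LYP-D3(BJ)/def2-SVP in the gas phase. Going from electronic energy to electronic energy with zero-point energy at B3LYP-D3(BJ)/def2-SVP in the gas phase lowers the barrier, counted from the reactant at its lowest located minimum, by 3.0 kcal/mol.

The next kind of energy in line gives the step a 27.5 kcal/mol barrier in enthalpy above the reactant at its lowest located minimum at ωB97M-V/def2-TZVP//B3LYP-D3(BJ)/def2-SVP in the gas phase. Going from electronic energy to enthalpy at B3LYP-D3(BJ)/def2-SVP in the gas phase lowers the barrier, counted from the reactant at its lowest located minimum, by 2.6 kcal/mol.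

The kind after that gives the step a 26.6 kcal/mol barrier in free energy (harmonic, 1 atm) above the reactant at its lowest located minimum at ωB97M-V/def2-TZVP//B3LYP-D3(BJ)/def2-SVP in the gas phase. Going from electronic energy to free energy (harmonic, 1 atm) at B3LYP-D3(BJ)/def2-SVP in the gas phase lowers the barrier, counted from the reactant at its lowest located minimum, by 3.5 kcal/mol. The treatment of low modes is the next thing to vary, and with it the step shows a 26.6 kcal/mol barrier in free energy (low modes after Grimme, 1 atm) above the reactant at its lowest located minimum at ωB97M-V/def2-TZVP//B3LYP-D3(BJ)/def2-SVP in the gas phase. The standard state is the remaining choice, and the harmonic form then carries a 26.6 kcal/mol barrier in free energy (harmonic, 1 M) above the reactant at its lowest located minimum at ωB97M-V/def2-TZVP//B3LYP-D3(BJ)/def2-SVP in the gas phase. With both choices made, the step has a 26.6 kcal/mol barrier in free energy (low modes after Grimme, 1 M) above the reactant at its lowest located minimum at ωB97M-V/def2-TZVP//B3LYP-D3(BJ)/def2-SVP in the gas phase.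

Now the end of the path, where N1 and N5 have left. The step has a reaction energy in electronic energy between the minima at the two ends of the path at ωB97M-V/def2-TZVP//B3LYP-D3(BJ)/def2-SVP in the gas phase that comes to -54.4 kcal/mol. The path also has a reaction energy in electronic energy between the minima at the two ends of the path at B3LYP-D3(BJ)/def2-SVP in the gas phase that comes to -46.6 kcal/mol.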